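`C[C@@H:3]1[O:5][CH:8]=[C:9]1c1ccncc1`

We have one bond to break here, O5-C3, and the whole change stands in `C[C@@H:3]1[O:5][CH:8]=[C:9]1c1ccncc1>>C/[CH:3]=[C:9](\c1ccncc1)[CH:8]=[O:5]`. O5-C8 rises to a double bond, C9-C3 rises to a double bond, and C8-C9 drops to a single bond. The reactant is a four-membered ring holding one oxygen. C3 carries a methyl group and a hydrogen, C8 carries a hydrogen, and C9 carries the pyridine ring through the carbon opposite its nitrogen. As drawn, from left to right, this step is a four-electron ring opening of a 2H-oxete.

What length does O5-C3 reach at the saddle point? The optimised reactant has O5-C3 measuring 1.48 Å at the reactant end of the path, and the calculation locates a saddle point with a single imaginary frequency of 577i cm-1 and O5-C3 measuring 2.00 Å at the transition state. We want the bond orders next, and by bond order is meant the Wiberg bond order in the IAO basis, by charge the IAO charge, at B3LYP-D3(BJ)/def2-SVP. How far has O5-C3 gone, and where do the three other bonds stand? O5-C3 has made 48% of its change in bond order at the transition state, with an O5-C3 bond order of 0.50. Around the ring we find an O5-C8 bond order of 1.42, a C9-C3 bond order of 1.19 and a C8-C9 bond order of 1.41. This is a central transition state. Is there any stop on the way to the product? The path has a single stage.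

Does charge gather on the oxygen as it parts from the carbon? On that end of the bond we have O5 with a charge of -0.36 e at the reactant end of the path and O5 with a charge of -0.41 e at the transition state. On the other end we have C3 with a charge of 0.12 e at the reactant end of the path and C3 with a charge of 0.11 e at the transition state.

How high is the climb to this saddle point? What follows is electronic energy at M06-2X/def2-TZVP on geometries from B3LYP-D3(BJ)/def2-SVP in the gas phase wherever nothing else is named, with each barrier counted from the minimum at the reactant end of the path. For the ring opening we arrive at a barrier of 28.6 kcal/mol in electronic energy above the minimum at the reactant end of the path at M06-2X/def2-TZVP//B3LYP-D3(BJ)/def2-SVP in the gas phase. And where does the step end? For the open product `C/C=C(/C=O)c1ccncc1`, the calculation has a reaction energy in electronic energy between the minima at the two ends of the path at M06-2X/def2-TZVP//B3LYP-D3(BJ)/def2-SVP in the gas phase that comes to -19.2 kcal/mol.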